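`[CH:8]#[N+:2][O-:9].C/[CH:6]=[N:5]/C>>C[C@@H:6]1[O:9][N:2]=[CH:8][N:5]1C`

`FC(F)(F)[C:8]#[N+:2][O-:9].C/[CH:6]=[N:5]/C>>C[C@@H:6]1[O:9][N:2]=[C:8](C(F)(F)F)[N:5]1C`

The pair shown is made of two reactions of a single class: each time, from left to right as drawn, a 1,3-dipolar cycloaddition of a nitrile oxide to an imine.

One change separates the two drawings: the hydrogen member has a hydrogen atom on C8, and the trifluoromethyl member has a trifluoromethyl group on that same carbon. Left-hand side, in each member: two separate molecules. One is the nitrile oxide, the chain C8, N2, O9, with a formal plus on N2 and a formal minus on O9. The other is the imine, with C6 double-bonded to N5 and a methyl group on each of those two atoms. Right-hand side, in each member: one neutral molecule, a five-membered ring running C6, O9, N2, C8, N5 and back to C6. Two bonds are new there, the same in both members: C8-N5 and O9-C6. As drawn, no connection between atoms is gone. C8-N2 is triple on the left and double on the right. N5-C6 drops to a single bond. The changed group sits directly on C8, on both sides, so it stands on an atom whose bonds change. On the left, C8 is the end of the nitrile oxide, bonded to N2. On the right, C8 is a ring atom between N2 and N5, and the group stands outside the ring.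

Which member has the lower, that is the more negative, reaction energy is said only for differences above 1.0 kcal/mol; only the medium changes; the reaction energies stay electronic and at B3LYP-D3(BJ)/def2-SVP; in the solvent model no structure is relaxed again: reactants and products stand as optimised in the gas phase; for both members the reaction energy is taken between the separate, relaxed molecules of the two sides, right-hand side less left-hand side.

Taken in the gas phase, the reaction energy is -40.4 kcal/mol in the hydrogen member's case and -45.6 kcal/mol in the trifluoromethyl member's; the difference comes to 5.2 kcal/mol, and the lower value belongs to the trifluoromethyl member.

In a conductor-like polarizable continuum model of toluene, -40.8 kcal/mol is computed as the reaction energy of the hydrogen member, -46.1 kcal/mol as that of the trifluoromethyl member: a difference of 5.3 kcal/mol, and the trifluoromethyl member lies lower.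

The difference, the trifluoromethyl member's reaction energy less the hydrogen member's, is what a formal exchange would cost or give: the trifluoromethyl member's reaction forwards together with the hydrogen member's backwards.

The hydrogen member's reaction energy shifts by -0.4 kcal/mol between the gas phase and the conductor-like model of toluene; the trifluoromethyl member's shifts by -0.5 kcal/mol; with its sign, the difference is -5.2 kcal/mol before and -5.3 kcal/mol after the change, 0.1 kcal/mol apart.

From 67 reactions of this class 81 pairs were formed and counted: a pair's difference changes by a median of 0.4 kcal/mol, against 0.4 kcal/mol for a reaction energy alone, both as sizes; in eight pairs out of ten the change is 0.7 kcal/mol or less; a lower member is named in the gas phase in 67 pairs; in the conductor-like model of toluene that member stays lower in 66, gives way in none, and the call is too close in 1; the pairs counted for the class include this pair.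

For a pair of the class that was not counted, estimate the difference in the conductor-like model of toluene by the one in the gas phase; eight times out of ten the two lie within 0.7 kcal/mol; of the 67 ranked pairs the ranking survives in 66; for a single reaction energy the median shift, 0.4 kcal/mol, is not above the 0.4 kcal/mol by which a difference changes; the accuracy of the continuum model is not what these counts test.

This pair: a change of 0.1 kcal/mol in the difference, within the 0.7 kcal/mol that covers eight pairs in ten; in the gas phase as in the conductor-like model of toluene, the lower reaction energy belongs to the trifluoromethyl member.

How often such an estimate holds was counted on some computed cases of the class; for further cases it may hold less often.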